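Which groups sit on the reacting atoms? The diene `F[C:9]([CH:4]=[CH2:3])=[CH2:2]` has its fluorine on C9, an internal carbon bonded to the methylene end C2. The other methylene end, C3, is bonded to C4, which carries a hydrogen. The alkyne `C[C:5]#[C:8]C#N` has a methyl group on C5 and a cyano group on C8.

Which ends can join? Each diene end must bond to one alkyne carbon, and this can happen in two ways. The para path is `F[C:9]([CH:4]=[CH2:3])=[CH2:2].C[C:5]#[C:8]C#N>>C[C:5]1=[C:8](C#N)[CH2:3][CH:4]=[C:9](F)[CH2:2]1`: C3-C8 and C2-C5 form. The meta path is `F[C:9]([CH:4]=[CH2:3])=[CH2:2].C[C:5]#[C:8]C#N>>C[C:5]1=[C:8](C#N)[CH2:2][C:9](F)=[CH:4][CH2:3]1`: C3-C5 and C2-C8 form. On either path C4-C9 rises to a double bond, while C3-C4 and C9-C2 drop to single bonds and C5-C8 drops from a triple to a double bond.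

What do the two products look like? Each path ends in a ring of six atoms. The para product is `C[C:5]1=[C:8](C#N)[CH2:3][CH:4]=[C:9](F)[CH2:2]1`, with C9 and C8 opposite each other across the ring. The meta product is `C[C:5]1=[C:8](C#N)[CH2:2][C:9](F)=[CH:4][CH2:3]1`, with C9 and C8 both bonded to C2.

Which way might the two ends pair up? The forecaster reasoned that fluorine on C9 would donate through its lone pairs and give the terminus C2 the larger share of the frontier density. The forecaster reasoned that the cyano group would pull density toward itself and leave C5 as the more electrophilic alkyne carbon. Pairing C2 with C5 and C3 with C8 should then be the matched alignment, while joining C2 to C8 would be a mismatch. The forecaster expected that the para path would have the lower barrier.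

Now the two barriers. The level is ωB97M-V/def2-TZVP//B3LYP-D3(BJ)/def2-SVP in the gas phase, the energies are given in electronic energy and a barrier is counted from the separated molecules, unless something else is named. The blind forecast that the para path would have the lower barrier does not hold: the barrier in electronic energy above the separated molecules at ωB97M-V/def2-TZVP//B3LYP-D3(BJ)/def2-SVP in the gas phase on the para path, 23.8 kcal/mol, and that on the meta path, 24.6 kcal/mol, are about the same.

How far apart do the paths stand? In the calculation, the barrier in electronic energy above the separated molecules at ωB97M-V/def2-TZVP//B3LYP-D3(BJ)/def2-SVP in the gas phase of the meta path and that of the para path lie 0.8 kcal/mol apart, which counts as about the same. The para path and the meta path lie too close to name a winner.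

What do the two saddle points look like? At each of them the reacting atoms form a ring of six atoms, and the two new bonds are the distances to look at. The para path is taken up here. C2-C5 at the para transition state, 2.17 Å, is shorter than C3-C8, 2.44 Å. The meta path has its own pair of distances. C2-C8 at the meta transition state, 2.42 Å, is longer than C3-C5, 2.19 Å.

How far along the path do these structures stand? Two terms need defining here: by bond order is meant the Wiberg bond order in the IAO basis, by charge the IAO charge, at B3LYP-D3(BJ)/def2-SVP. The transition state is early in both paths.

What about the atoms themselves? For the diene ends, the two paths are about the same in the charge on C3 and the charge on C2, all at the transition state. The alkyne carbons come next. The para saddle point carries -0.12 e on C8 at the para transition state and 0.03 e on C5. The meta saddle point carries -0.10 e on C8 at the meta transition state and 0.02 e on C5.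

What separates the two products in energy? Computed from the same pair of starting molecules, the reaction energy in electronic energy between the separate, relaxed molecules of the two sides at ωB97M-V/def2-TZVP//B3LYP-D3(BJ)/def2-SVP in the gas phase on the para path, -64.1 kcal/mol, and that on the meta path, -63.9 kcal/mol, are about the same.

One more pair of barriers remains, from the method used for the geometries. The barrier in electronic energy above the separated molecules at B3LYP-D3(BJ)/def2-SVP in the gas phase on the para path, 18.5 kcal/mol, and that on the meta path, 19.4 kcal/mol, are about the same.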